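`[CH:5]#[N+:9][CH2-:2].C[C:4](C)=[N:8]c1ccoc1`

Start with what sits on the reacting atoms. The small molecule is a chain of three atoms, C5, N9 and C2, with nothing on it but hydrogens. C5 carries one hydrogen and is triply bonded to N9. N9 bears the formal plus charge. C2 is a methylene end and bears the formal minus charge. On the other molecule, C4 carries two methyl groups and is doubly bonded to N8. N8 carries a furan ring, joined through a ring carbon that has no bond to the ring oxygen. So one reacting carbon has two plain alkyl groups on it, and the reacting nitrogen has a ring on it.

The reaction as drawn is `[CH:5]#[N+:9][CH2-:2].C[C:4](C)=[N:8]c1ccoc1>>C[C:4]1(C)[CH:5]=[N:9][CH2:2][N:8]1c1ccoc1`. As drawn, from left to right, this step is a 1,3-dipolar cycloaddition of a nitrile ylide to an imine.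

Now read the drawing for what has to change. Two bonds form, C5-C4 and C2-N8. The end of the chain with one hydrogen meets the carbon with the two methyl groups, and the methylene end meets the nitrogen with the furan ring. C4-N8 drops to a single bond. In the product C5 still has its hydrogen and is doubly bonded to N9, C2 sits between N9 and N8, and the formal charges are gone. The product as drawn holds one new five-membered ring. The furan ring is drawn the same on both sides.

A drawing carries neither energies nor distances, and those are what a chemist planning this step wants to see.

Here the level is B3LYP-D3(BJ)/def2-SVP in the gas phase, energies are told in electronic energy and a barrier is measured from the complex of the two partners, save where something else is named. Bond orders are Wiberg bond orders in the IAO basis and charges are IAO charges.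

Where does the transition state lie? The transition state lies at 35% of the stretch of the path in which the bonds change. And how far have the bond changes come there on average? Judged by how far the bond changes have come at the transition state, 27% on average (under 40% early, over 60% late), the transition state is early; the per cent of the stretch says where it lies on the way, which is another measure.

How high is the top of the climb? The calculation finds a 13.5 kcal/mol barrier above the complex of the two partners, in electronic energy at B3LYP-D3(BJ)/def2-SVP in the gas phase. Beside it stands a 14.3 kcal/mol barrier above the complex of the two partners, in electronic energy at ωB97M-V/def2-TZVP//B3LYP-D3(BJ)/def2-SVP in the gas phase. Along the path the bonds change in one stage.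

How do C5-C4 and C2-N8 stand past the top? Once 49% of the stretch of the path in which the bonds change lies behind, the electronic energy at B3LYP-D3(BJ)/def2-SVP in the gas phase has come to 10.6 kcal/mol above the complex of the two partners; C5-C4 measures 2.09 Å (bond order 0.50), C2-N8 measures 2.21 Å (0.41).

And how do the same two bonds, C5-C4 and C2-N8, stand towards the close of the stretch? Once 98% of that stretch lies behind, the energy has come to -37.4 kcal/mol; C5-C4 measures 1.57 Å (bond order 0.94), C2-N8 measures 1.67 Å (0.89).

From the point at 98% of that stretch the energy has 15.2 kcal/mol yet to fall to the minimum at the product end of the path. For the step as a whole, the calculation puts a reaction energy of -52.6 kcal/mol between the minima at the two ends of the path, in electronic energy at B3LYP-D3(BJ)/def2-SVP in the gas phase.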